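Read from the drawing, `C1CC1[N+:9](=[CH2:6])[O-:5].N#C/[CH:7]=[CH:2]/C#N>>N#C[C@@H:7]1[CH2:6][N:9](C2CC2)[O:5][C@H:2]1C#N` carries a cyclopropyl group on N9 and one cyano group on each of C7 and C2, while C6 bears two hydrogens and no other group. As drawn, from left to right, this step is a 1,3-dipolar cycloaddition of a nitrone to an alkene. The nitrone on the left is a small molecule whose methylene end, C6, is double-bonded to N9. N9 holds a formal positive charge, and O5, bonded to N9 alone, holds a formal negative charge. The alkene on the left is a chain of four carbons and two nitrogens: C7 and C2 form the double bond, each has one hydrogen, and the two cyano groups are drawn trans across it. The right-hand side is a single neutral molecule with no formal charges. It contains a five-membered ring that runs from N9 through O5, C2, C7 and C6 and closes at N9. Two bonds form: C6-C7 and O5-C2 are new on this side. The two double bonds are gone: C6-N9 drops to a single bond, and C7-C2 drops to a single bond. N9 has three single bonds in the product, to the cyclopropyl group, to C6 and to O5. C7 and C2 are drawn there as stereocentres. Electronic energies in the gas phase are used throughout; the two levels differ in how the energy is computed, not in the structures: the geometries are those of B3LYP-D3(BJ)/def2-SVP; a reaction energy is the difference between the separate, relaxed molecules of the two sides. The reaction energy of this step is -25.5 kcal/mol at B3LYP-D3(BJ)/def2-SVP, -32.2 kcal/mol at ωB97M-V/def2-TZVP, a shift of -6.7 kcal/mol. Within the class, over 482 counted steps, shifts run from -6.0 kcal/mol to -2.4 kcal/mol in eight cases of ten, with a median of -3.8 kcal/mol; among those counted, this step lies under that span. Given a further step of the class, the estimate of the reaction energy at ωB97M-V/def2-TZVP is the value at B3LYP-D3(BJ)/def2-SVP less 3.8 kcal/mol, allowing 2.2 kcal/mol, as far as that span reaches from the median; the margin is on the shift between the two levels alone, not on how accurate either level is. For this step the rule yields -25.5 kcal/mol less 3.8 kcal/mol, that is -29.3 kcal/mol; the calculation at ωB97M-V/def2-TZVP has -32.2 kcal/mol; the difference, 2.9 kcal/mol, is outside the margin.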